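The bonds to make and break, by their atom labels, can be read from this reaction: `COC(=O)[c:7]1[n:9][n:1][cH:2][n:4][n:3]1.CC[C:8]#[C:5]C>>CC[C:8]1=[C:5](C)[C@@H:2]2[N:1]=[N:9][C@@:7]1(C(=O)OC)[N:3]=[N:4]2`. As drawn, from left to right, this step is a Diels-Alder reaction of an azine with an alkyne.

C7-C8 is a new bond, joining the ring carbon that carries the methyl ester group to the alkyne carbon that carries the ethyl group. C2-C5 is the other new bond, joining the ring carbon that carries a hydrogen to the alkyne carbon that carries the methyl group. No atom leaves either molecule, and no pair of bonded atoms comes apart on the product side. The remaining drawn changes are changes of bond order. C8-C5, the triple bond of the alkyne, is a double bond in the product. C7-N3, C7-N9, N1-C2 and N4-C2 each drop to a single bond. N3-N4 and N9-N1 each rise to a double bond.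

The azine is a six-membered ring of two carbons and four nitrogens, with the nitrogens in two adjacent pairs. The alkyne is a straight chain of five carbons. The product holds every atom of both molecules in one bridged frame with C7 and C2 as its bridgeheads. Three bridges of two atoms each link them: N9 and N1, N3 and N4, and C8 and C5. C7 is now bonded to C8, N9, N3 and the ester carbon. C2 is now bonded to C5, N1, N4 and its hydrogen. Both bridgeheads are drawn with defined stereochemistry.

Each reaction energy is taken between the separate, relaxed molecules of the two sides; the geometries come from B3LYP-D3(BJ)/def2-SVP and stay the same at both levels; the comparison is of electronic energies in the gas phase. The reaction energy of this step is -40.8 kcal/mol at B3LYP-D3(BJ)/def2-SVP, -35.5 kcal/mol at B3LYP-D3(BJ)/def2-TZVP, a shift of +5.3 kcal/mol. Over 182 counted steps of this class, shifts run from +4.1 kcal/mol to +6.1 kcal/mol in eight cases of ten, with a median of +5.2 kcal/mol; this step, one of those counted, lies inside that span. For a further step of this class, add 5.2 kcal/mol to its reaction energy at B3LYP-D3(BJ)/def2-SVP to estimate the one at B3LYP-D3(BJ)/def2-TZVP, with a margin of 1.1 kcal/mol (how far that span reaches from its median); such a margin covers the move from one level to the other and says nothing of the error left at the second. On this step: -40.8 kcal/mol plus 5.2 kcal/mol gives -35.6 kcal/mol; the calculation at B3LYP-D3(BJ)/def2-TZVP has -35.5 kcal/mol; the two values lie 0.1 kcal/mol apart, inside the margin; if the 5.2 kcal/mol is left out, the gap comes to 5.3 kcal/mol.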